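`[CH2:1]=[CH2:7].Fc1c(F)c(F)c([C:2](=[O:8])[O:3][OH:9])c(F)c1F>>[CH2:1]1[CH2:7][O:9]1.Fc1c(F)c(F)c([C:2]([OH:8])=[O:3])c(F)c1F`

`[CH2:1]=[CH2:7].COc1ccc([C:2](=[O:8])[O:3][OH:9])cc1>>[CH2:1]1[CH2:7][O:9]1.COc1ccc([C:2]([OH:8])=[O:3])cc1`

Taken from left to right as drawn, the one reaction is an epoxidation of an alkene by a peracid (the Prilezhaev reaction) and so is the other.

In the pentafluorophenyl member and the 4-methoxyphenyl member alike, the left-hand side holds ethylene, with its carbons labelled C1 and C7, and the right-hand side holds ethylene oxide, a three-membered ring of C1, C7 and O9. Beside ethylene stands a peracid: C2 carries a double bond to O8 and a single bond to O3, and the chain runs on from O3 to O9 and from O9 to H9. Beside the ring stands a carboxylic acid, with C2 joined to O3 and O8, and the former H9 on O8.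

In both members the right-hand side has three bonds that the left-hand side lacks: C1-O9, C7-O9 and H9-O8. Two bonds are gone: O9-O3 and O9-H9. C1-C7 drops to a single bond, C2-O8 drops to a single bond, and O3-C2 rises to a double bond.

The one group that changes stands on C2. In the pentafluorophenyl member it is a benzene ring with fluorine on all five free ring carbons. In the 4-methoxyphenyl member it is a benzene ring with a methoxy group on the ring carbon opposite the one joined to C2. On both sides of each reaction the group sits directly on C2, an atom whose bonds change, and the three-membered ring carries neither group.

Both reaction energies are defined alike: the difference between the separate, relaxed molecules of the two sides, with the left-hand side subtracted; reactants and products keep the structures optimised at B3LYP-D3(BJ)/def2-SVP, at whichever level their energy is computed; neither the kind of energy nor the medium changes: each number is an electronic reaction energy in the gas phase; lower means further towards the negative; at 1.0 kcal/mol or less apart, two reaction energies are too close to call.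

At B3LYP-D3(BJ)/def2-SVP the reaction energy of the pentafluorophenyl member is -47.8 kcal/mol and that of the 4-methoxyphenyl member -46.5 kcal/mol, so that the pentafluorophenyl member lies 1.3 kcal/mol lower.

The pentafluorophenyl member has a reaction energy of -49.3 kcal/mol at ωB97M-V/def2-TZVP, the 4-methoxyphenyl member one of -48.2 kcal/mol: the pentafluorophenyl member is lower in reaction energy by 1.1 kcal/mol.

The difference, the 4-methoxyphenyl member's reaction energy less the pentafluorophenyl member's, is itself a reaction energy: that of a formal exchange, the 4-methoxyphenyl member's reaction run forwards and the pentafluorophenyl member's run backwards.

As the level changes, the pentafluorophenyl member's reaction energy shifts by -1.5 kcal/mol, the 4-methoxyphenyl member's by -1.7 kcal/mol: the difference goes from +1.3 kcal/mol to +1.1 kcal/mol, a change of 0.2 kcal/mol.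

From 412 reactions of this class 570 pairs were formed and counted: the median sizes are 1.8 kcal/mol for the shift of a reaction energy and 0.2 kcal/mol for the change of a difference; in eight pairs out of ten the change stays at 0.5 kcal/mol or less; for the 314 pairs that can be ranked at B3LYP-D3(BJ)/def2-SVP, the ranking at ωB97M-V/def2-TZVP is the same in 289, reversed in none and too close to call in 25; this pair is part of that count.

On a further pair from this class, no correction is applied: the difference at B3LYP-D3(BJ)/def2-SVP is taken over at ωB97M-V/def2-TZVP, and eight times out of ten that misses by 0.5 kcal/mol or less; of the 314 ranked pairs the ranking survives in 289; the 0.2 kcal/mol of a difference compares with 1.8 kcal/mol for a reaction energy on its own: at least double; what is measured is the change of level, not the error of either level.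

In this pair the difference changes by 0.2 kcal/mol, within the rule's 0.5 kcal/mol; the ranking is the same both times: the pentafluorophenyl member lies lower at B3LYP-D3(BJ)/def2-SVP and at ωB97M-V/def2-TZVP.

How often such an estimate holds was counted on some computed cases of the class; for further cases it may hold less often.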